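Exam question: how high is the barrier of the step `CC[C:3](=O)[N:2](C)/[CH:1]=[N:6]/C(OC)OC>>CC[C:3](=O)[N:6](C(OC)OC)/[CH:1]=[N:2]/C`, and what does its transition state look like?

A forecaster working from the drawing alone could see the two structures, the bonds that change and the question asked, and it could see no number of the calculation. In the reactant, C3 is the carbonyl carbon of a propanoyl group and is bonded to N2. N2 also carries a methyl group and is bonded to C1. C1 bears one hydrogen and is double-bonded to N6, which carries the dimethoxymethyl group. In the product the propanoyl group stands on N6, and N2 keeps its methyl group. So C3-N6 forms and C3-N2 breaks, while N2-C1 rises to a double bond and C1-N6 drops to a single bond.

The step drawn here, read from left to right, is a 1,3-shift of an acyl group between the two nitrogens of an amidine.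

The forecaster pictured C3 bridging both nitrogens at the transition state, with the carbonyl carbon roughly tetrahedral. The forecaster reasoned that the carbonyl oxygen could take up charge during the transfer. The forecaster argued that the bridge should force poor overlap at C1. From these two points it expected a barrier above a simple rotation and below a bond homolysis. The forecaster argued that the two oxygens of the dimethoxymethyl group should make N6 a weaker nucleophile than N2. The forecaster judged that the near-symmetric exchange of bonds would keep the transition state central. It expected both partial carbon-nitrogen bonds to be close in length, with C3-N6 slightly shorter than C3-N2.

Now to the calculation, beginning with the height of the climb. What follows is free energy (low modes after Grimme, 1 atm) at B3LYP-D3(BJ)/def2-SVP in the gas phase, with each barrier counted from the reactant at its lowest located minimum, wherever nothing else is named. The calculation gives a barrier of 36.8 kcal/mol at B3LYP-D3(BJ)/def2-SVP in the gas phase, in free energy (low modes after Grimme, 1 atm), above the reactant at its lowest located minimum. The blind forecast of 29.0 kcal/mol for the barrier in free energy (low modes after Grimme, 1 atm) above the reactant at its lowest located minimum at B3LYP-D3(BJ)/def2-SVP in the gas phase turned out 7.8 kcal/mol too low. The step as a whole carries a reaction energy of 1.4 kcal/mol at B3LYP-D3(BJ)/def2-SVP in the gas phase, in free energy (low modes after Grimme, 1 atm), between the reactant and the product, each at its lowest located minimum. The saddle point at the top of the climb has a single imaginary frequency of 287i cm-1, and the path runs in one stage.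

Next come the two partial bonds. The optimised saddle point has C3-N6 measuring 1.71 Å at the transition state. The forecast of 1.95 Å for C3-N6 turned out 0.24 Å too long. The new bond ends the path with C3-N6 measuring 1.46 Å at the product end of the path. The bond that breaks starts with C3-N2 measuring 1.41 Å at the reactant end of the path, and the saddle point has C3-N2 measuring 1.79 Å at the transition state. The forecast of 2.02 Å for C3-N2 turned out 0.23 Å too long. C3-N6 at the transition state, 1.71 Å, is shorter than C3-N2, 1.79 Å. Along the reaction coordinate itself, C3-N2 makes up 61% of the stretching of the two forming and breaking bonds in the imaginary mode, and C3-N6 makes up 39% of the stretching of the two forming and breaking bonds in the imaginary mode.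

The electrons come next. The charges are IAO charges and the bond orders are of Wiberg's kind, in the IAO basis. For the nitrogen that C3 leaves, the path pairs a charge of -0.16 e on N2 at the reactant end of the path with a charge of -0.24 e on N2 at the transition state. For the nitrogen that receives C3, it pairs a charge of -0.36 e on N6 at the reactant end of the path with a charge of -0.27 e on N6 at the transition state. Around the bridge the computed structure has a C3-N6 bond order of 0.61 and a C3-N2 bond order of 0.52. Within the amidine it has an N2-C1 bond order of 1.51 and a C1-N6 bond order of 1.39. C3-N6 has made 66% of its change in bond order, and C3-N2 has made 53% of its change in bond order. On average the two forming and breaking bonds stand at 60% of their change in bond order. On the position of the saddle point along the path, the blind forecast that the transition state would be central holds: this is a central transition state.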